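A: Start from the drawing of the dimethoxymethyl member, `COC(OC)/[C:8](=[CH:4]/[C:7](C)=[N:5]/C)[CH3:1]>>COC(OC)[C:8](/[CH:4]=[C:7](/C)[NH:5]C)=[CH2:1]`. C1 is a methyl carbon that bears H1, C7 and N5 each bear a methyl group, and C8 bears the dimethoxymethyl group.

B: And the other member?

A: The ethoxycarbonyl member, `CCOC(=O)/[C:8]([CH3:1])=[CH:4]/[C:7](C)=[N:5]/C>>CCOC(=O)[C:8](=[CH2:1])/[CH:4]=[C:7](/C)[NH:5]C`, has the same chain and the same methyl groups. The ethoxycarbonyl group stands on C8 in place of the dimethoxymethyl group, and nothing else is changed.

B: Where is C8 relative to the reacting atoms?

A: H1 moves from C1 to N5: H1-N5 forms and H1-C1 breaks. C1-C8 rises to a double bond, C8-C4 drops to a single bond, C4-C7 rises to a double bond and C7-N5 drops to a single bond. C8 is bonded directly to C1, the carbon that gives up H1, and N5 lies beyond C4 and C7.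

B: Then the open questions are these. How high is each barrier? Does the group on C8 alter H1-C1, the bond next to it? Does H1-N5, at the other end of the chain, look any different?

A: Barriers come before bonds. For the energies, the level is ωB97M-V/def2-TZVP//B3LYP-D3(BJ)/def2-SVP in the gas phase, the energies are given in electronic energy and a barrier is counted from the reactant at its lowest located minimum, unless something else is named. The dimethoxymethyl member has a barrier of 26.8 kcal/mol in electronic energy above the reactant at its lowest located minimum at ωB97M-V/def2-TZVP//B3LYP-D3(BJ)/def2-SVP in the gas phase for the dimethoxymethyl member. The ethoxycarbonyl member has a barrier of 27.8 kcal/mol in electronic energy above the reactant at its lowest located minimum at ωB97M-V/def2-TZVP//B3LYP-D3(BJ)/def2-SVP in the gas phase for the ethoxycarbonyl member. Set side by side, the barrier in electronic energy above the reactant at its lowest located minimum at ωB97M-V/def2-TZVP//B3LYP-D3(BJ)/def2-SVP in the gas phase of the dimethoxymethyl member lies 1.1 kcal/mol below that of the ethoxycarbonyl member. For the bonds, by bond order is meant the Wiberg bond order in the IAO basis, by charge the IAO charge, at B3LYP-D3(BJ)/def2-SVP.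

B: Take H1-C1 next, then H1-N5. How do the two stand against each other in each member?

A: In the calculation, at the transition state of the ethoxycarbonyl member, H1-C1 and H1-N5 are about equally far along. Likewise, H1-C1 and H1-N5 are about equally far along at the transition state of the dimethoxymethyl member.

B: Where does the saddle point lie on the path?

A: The transition state is central in both members.

B: And member against member, bond by bond, with the charges on the reacting atoms?

A: Placed next to each other, the two members are about the same in the share of its change in bond order that H1-N5 has made, the share of its change in bond order that H1-C1 has made, the charge on H1, the charge on C1 and the charge on N5, all at the transition state.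

B: Where does the step end?

A: At the product end, the reaction energy in electronic energy between the reactant and the product, each at its lowest located minimum at ωB97M-V/def2-TZVP//B3LYP-D3(BJ)/def2-SVP in the gas phase for the dimethoxymethyl member, 0.5 kcal/mol, is lower than that for the ethoxycarbonyl member, 3.4 kcal/mol.

B: What do the barriers look like at the level of the geometries?

A: There, the barrier in electronic energy above the reactant at its lowest located minimum at B3LYP-D3(BJ)/def2-SVP in the gas phase for the ethoxycarbonyl member, 23.7 kcal/mol, and that for the dimethoxymethyl member, 22.9 kcal/mol, are about the same.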